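The trifluoromethyl member, `C[N-:5][N+:1]#[C:9]C(F)(F)F.C[C:8]#[CH:6]>>C[n:5]1[n:1][c:9](C(F)(F)F)[c:8](C)[cH:6]1`, and the ethyl member, `CC[C:9]#[N+:1][N-:5]C.C[C:8]#[CH:6]>>CC[c:9]1[n:1][n:5](C)[cH:6][c:8]1C`. Each of the two reactions drawn here, read from left to right, is a 1,3-dipolar cycloaddition of a nitrile imine to an alkyne.

One group differs between the two structures: the substituent on C9 is a trifluoromethyl group in the trifluoromethyl member and an ethyl group, joined through its methylene carbon, in the ethyl member. Everything else is shared. The nitrile imine is a chain of C9, N1 and N5: C9 is triple-bonded to N1, N1 carries the formal positive charge, and N5 carries the formal negative charge and a methyl group. The partner in both is propyne, with C6 as the terminal carbon, bearing its hydrogen, and C8 as the inner carbon, bearing a methyl group. Two bonds form: C9-C8 and N5-C6. Nothing breaks as drawn. C9-N1 and C8-C6, drawn triple in the reactants, are ring bonds of the product. The changed group sits directly on C9, an atom that gains a bond, and ends up as a substituent on the ring. The products are pyrazoles, each with a five-membered ring of N5, N1, C9, C8 and C6, with methyl groups on N5 and C8 and a hydrogen on C6.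

Either member's barrier starts from the separated molecules; the numbers compared are barriers at B3LYP-D3(BJ)/def2-SVP in the gas phase; the geometries come from B3LYP-D3(BJ)/def2-SVP for both kinds of energy, the harmonic frequencies from the same level; no lower barrier is named where the two lie within 1.0 kcal/mol; for the free energies every molecule counts as an ideal gas at 1 atm and 298.15 K; at the saddle point the two molecules move as one: of two molecules' translation and rotation only one molecule's is left, and the free energy counts that loss where the electronic energy does not. In electronic energy the calculation gives 5.0 kcal/mol for the trifluoromethyl member and 6.2 kcal/mol for the ethyl member: the trifluoromethyl member has the lower one, by 1.2 kcal/mol. In free energy one finds a barrier of 18.2 kcal/mol for the trifluoromethyl member and of 18.2 kcal/mol for the ethyl member; no gap shows to the tenth: too close to call. Between electronic energy and free energy the two barriers move by +13.2 kcal/mol (the trifluoromethyl member) and +12.0 kcal/mol (the ethyl member): the gap (the ethyl member's barrier less the trifluoromethyl member's) goes from +1.2 kcal/mol to 0.0 kcal/mol and so moves by 1.2 kcal/mol. Taking the counted pairs of the class together, 35 pairs of 56 reactions, barriers move by 12.4 kcal/mol in the median, gaps by 0.4 kcal/mol, each taken without its sign; in eight of ten pairs the gap moves by 0.8 kcal/mol at most; among the 20 pairs with a called gap in electronic energy the order is the same in free energy for 14, the other way round for none and too close to call for 6; this pair is one of those counted. As for a further pair of this class, the gap in electronic energy stands for the gap in free energy, give or take 0.8 kcal/mol in eight cases of ten; a single barrier is another matter: its median move, 12.4 kcal/mol, is at least twice the gap's, 0.4 kcal/mol; what is counted is how the change of the kind of energy carries through a pair, not the error of the harmonic treatment. Here the gap moves by 1.2 kcal/mol and so lies beyond the 0.8 kcal/mol that eight of ten keep; the order of the two is called in electronic energy and too close to call in free energy.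

How often such an estimate holds was counted on some computed cases of the class; for further cases it may hold less often.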